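The bonds to be made stand in the labels of `Cl[C:1]1=[CH:8]C[CH:7]=[CH:2]1.C/[N:9]=[CH:3]/c1ccncc1>>C[N:9]1[C@H:7]2C[C@H:8]([C:1](Cl)=[CH:2]2)[C@@H:3]1c1ccncc1`: C8-C3 and C7-N9. In the five-membered ring of the diene, C8 and C7 are the two ends of the diene unit, and the chlorine sits on C1. In the partner, the double bond runs between C3, which bears the pyridine ring, and N9, which bears the methyl group. In the product, C8-C1, C2-C7 and C3-N9 each drop to a single bond, and C1-C2 rises to a double bond.

As drawn, from left to right, this step is a hetero-Diels-Alder reaction of a diene with a heterodienophile.

At the saddle point the reacting atoms form a ring of six atoms, and the transition state is endo. That saddle point and the minima on both sides were optimised at B3LYP-D3(BJ)/def2-SVP, and each other level here is a single point on those geometries.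

How high does the saddle point stand, and where does the product lie? The level is B3LYP-D3(BJ)/def2-SVP in the gas phase, the energies are given in electronic energy and a barrier is counted from the separated molecules, unless something else is named. The calculation gives a barrier of 17.6 kcal/mol in electronic energy above the separated molecules at B3LYP-D3(BJ)/def2-SVP in the gas phase. For the step as a whole it finds a reaction energy that comes to -14.9 kcal/mol in electronic energy between the separate, relaxed molecules of the two sides at B3LYP-D3(BJ)/def2-SVP in the gas phase.

A new basis set comes next: what does B3LYP-D3(BJ)/def2-TZVP give? On those geometries it yields a barrier of 23.0 kcal/mol in electronic energy above the separated molecules at B3LYP-D3(BJ)/def2-TZVP//B3LYP-D3(BJ)/def2-SVP in the gas phase. As for the shift, in electronic energy in the gas phase, the change from B3LYP-D3(BJ)/def2-SVP to B3LYP-D3(BJ)/def2-TZVP//B3LYP-D3(BJ)/def2-SVP raises the barrier, counted from the separated molecules, by 5.4 kcal/mol. The two sides of the step are then set apart by a reaction energy that comes to -7.0 kcal/mol in electronic energy between the separate, relaxed molecules of the two sides at B3LYP-D3(BJ)/def2-TZVP//B3LYP-D3(BJ)/def2-SVP in the gas phase.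

The next name carries another functional: what does M06-2X/6-31G(d) give? On the same geometries it shows a barrier of 20.5 kcal/mol in electronic energy above the separated molecules at M06-2X/6-31G(d)//B3LYP-D3(BJ)/def2-SVP in the gas phase. Here the shift is plain: in electronic energy in the gas phase, the change from B3LYP-D3(BJ)/def2-SVP to M06-2X/6-31G(d)//B3LYP-D3(BJ)/def2-SVP raises the barrier, counted from the separated molecules, by 2.9 kcal/mol. For the two sides, the calculation has a reaction energy that comes to -19.0 kcal/mol in electronic energy between the separate, relaxed molecules of the two sides at M06-2X/6-31G(d)//B3LYP-D3(BJ)/def2-SVP in the gas phase.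

And M06-2X/def2-TZVP, which keeps that functional and takes up the basis set met at B3LYP-D3(BJ)/def2-TZVP? On those geometries it comes out with a barrier of 23.6 kcal/mol in electronic energy above the separated molecules at M06-2X/def2-TZVP//B3LYP-D3(BJ)/def2-SVP in the gas phase. On the shift, in electronic energy in the gas phase, the change from B3LYP-D3(BJ)/def2-SVP to M06-2X/def2-TZVP//B3LYP-D3(BJ)/def2-SVP raises the barrier, counted from the separated molecules, by 6.0 kcal/mol. The two sides stand apart by a reaction energy that comes to -13.7 kcal/mol in electronic energy between the separate, relaxed molecules of the two sides at M06-2X/def2-TZVP//B3LYP-D3(BJ)/def2-SVP in the gas phase.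

One name remains, a third functional with a basis set of its own: what does ωB97X-D/6-311+G(d,p) say? The saddle point there has a barrier of 24.3 kcal/mol in electronic energy above the separated molecules at ωB97X-D/6-311+G(d,p)//B3LYP-D3(BJ)/def2-SVP in the gas phase. The shift reads in the same way: in electronic energy in the gas phase, the change from B3LYP-D3(BJ)/def2-SVP to ωB97X-D/6-311+G(d,p)//B3LYP-D3(BJ)/def2-SVP raises the barrier, counted from the separated molecules, by 6.7 kcal/mol. The step closes with a reaction energy that comes to -16.9 kcal/mol in electronic energy between the separate, relaxed molecules of the two sides at ωB97X-D/6-311+G(d,p)//B3LYP-D3(BJ)/def2-SVP in the gas phase.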